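All four paths start from the same two molecules, the diene `c1csc(/[CH:9]=[CH:2]/[CH:1]=[CH2:6])c1` and the ketone `C=CC(=O)[CH:4]=[CH2:8]`. The diene is a chain of four carbons, C9, C2, C1 and C6, with a five-membered sulfur ring on C9. The ketone has two vinyl arms, and the one that reacts is C8-C4, with C4 on the carbonyl carbon and C8 as the methylene end. On every path, C6-C1 drops to a single bond, C2-C9 drops to a single bond, C8-C4 drops to a single bond, and C1-C2 rises to a double bond. Two new carbon-carbon bonds form, and a ring of six carbons closes.

What differs is which end meets which. C6 can bond to C8 and C9 to C4, the pairing called ortho, which puts the sulfur ring and the carbonyl group on neighbouring ring atoms: `c1csc(/[CH:9]=[CH:2]/[CH:1]=[CH2:6])c1.C=CC(=O)[CH:4]=[CH2:8]>>C=CC(=O)[C@@H:4]1[C@H:9](c2cccs2)[CH:2]=[CH:1][CH2:6][CH2:8]1`. Or C6 can bond to C4 and C9 to C8, the pairing called meta, with C8 between the two substituted ring atoms: `c1csc(/[CH:9]=[CH:2]/[CH:1]=[CH2:6])c1.C=CC(=O)[CH:4]=[CH2:8]>>C=CC(=O)[C@@H:4]1[CH2:6][CH:1]=[CH:2][C@@H:9](c2cccs2)[CH2:8]1`. Each pairing comes in an endo and an exo form, and each form has its own product: endo ortho gives `C=CC(=O)[C@H]1CCC=C[C@H]1c1cccs1`, exo meta gives `C=CC(=O)[C@@H]1CC=C[C@@H](c2cccs2)C1`, exo ortho gives `C=CC(=O)[C@H]1CCC=C[C@@H]1c1cccs1`, and endo meta gives `C=CC(=O)[C@H]1CC=C[C@@H](c2cccs2)C1`.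

None of this tells us what the paths do on the way. How long are the forming bonds at each transition state? How far have they come? How high is each barrier? Each question needs its own number.

How far a bond has come needs a measure: bond orders are Wiberg bond orders in the IAO basis, at B3LYP-D3(BJ)/def2-SVP. Begin with the distances on the ortho side, where the optimised structure has 2.01 Å for C6-C8 and 2.76 Å for C9-C4 at the transition state of the endo ortho path. The two forming bonds have made 32% of their change in bond order on average. Does the other pairing look alike? The calculation has 2.32 Å for C6-C4 and 2.13 Å for C9-C8 at the transition state of the exo meta path, and the two forming bonds have made 37% of their change in bond order on average. And what of the two remaining forms? One shows 2.02 Å for C6-C8 and 2.72 Å for C9-C4 at the transition state of the exo ortho path, and the two forming bonds have made 32% of their change in bond order on average. The other shows 2.30 Å for C6-C4 and 2.14 Å for C9-C8 at the transition state of the endo meta path, and the two forming bonds have made 38% of their change in bond order on average.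

Geometry alone leaves the heights open, so the energies come next. Unless something else is named, an energy here is an electronic energy at ωB97M-V/def2-TZVP on geometries from B3LYP-D3(BJ)/def2-SVP in the gas phase and a barrier is counted from the separated molecules. How high, then, is each barrier? In rising order of the barrier in electronic energy above the separated molecules at ωB97M-V/def2-TZVP//B3LYP-D3(BJ)/def2-SVP in the gas phase: the endo ortho path, 12.5 kcal/mol, and the exo ortho path, 13.1 kcal/mol, about the same; the endo meta path, 15.4 kcal/mol, and the exo meta path, 15.7 kcal/mol, about the same.

Can the two ortho forms be told apart? The barrier in electronic energy above the separated molecules at ωB97M-V/def2-TZVP//B3LYP-D3(BJ)/def2-SVP in the gas phase of the endo ortho path and that of the exo ortho path lie 0.6 kcal/mol apart, which counts as about the same. On that pair, the endo ortho path and the exo ortho path lie too close to name a winner. What separates the ortho and meta forms with the same name? The barrier in electronic energy above the separated molecules at ωB97M-V/def2-TZVP//B3LYP-D3(BJ)/def2-SVP in the gas phase of the endo ortho path lies 2.9 kcal/mol below that of the endo meta path. Across the pairings and forms at once, the barrier in electronic energy above the separated molecules at ωB97M-V/def2-TZVP//B3LYP-D3(BJ)/def2-SVP in the gas phase of the exo meta path lies 3.2 kcal/mol above that of the endo ortho path.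

What distinguishes the transition states themselves? Take the forming bonds of the ortho pairing one path at a time: C6-C8 is further along than C9-C4 at the transition state of the endo ortho path. The exo form needs the same check, and at the transition state of the exo ortho path, C6-C8 is further along than C9-C4. How even is the bond making across the series? In rising order of the synchronicity at the transition state: the endo ortho path, 0.47; the exo ortho path, 0.53; the endo meta path, 0.87, and the exo meta path, 0.87, about the same. Where on the path do these saddle points stand? The transition state is early in all four paths.

What remains is the far end of each path, the four products drawn above. The endo ortho product comes with a reaction energy on the endo ortho path of -42.5 kcal/mol in electronic energy between the separate, relaxed molecules of the two sides at ωB97M-V/def2-TZVP//B3LYP-D3(BJ)/def2-SVP in the gas phase. For the exo meta product the calculation has a reaction energy on the exo meta path of -44.6 kcal/mol in electronic energy between the separate, relaxed molecules of the two sides at ωB97M-V/def2-TZVP//B3LYP-D3(BJ)/def2-SVP in the gas phase. Next comes a reaction energy on the exo ortho path of -43.6 kcal/mol in electronic energy between the separate, relaxed molecules of the two sides at ωB97M-V/def2-TZVP//B3LYP-D3(BJ)/def2-SVP in the gas phase. The series closes with a reaction energy on the endo meta path of -42.8 kcal/mol in electronic energy between the separate, relaxed molecules of the two sides at ωB97M-V/def2-TZVP//B3LYP-D3(BJ)/def2-SVP in the gas phase.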